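`CO[C@:1]12[CH:11]=[CH:6][C@H:4]([O:3][C:7]1=O)[CH:9]=[C:10]2C(F)(F)F>>CO[c:1]1[cH:11][cH:6][cH:4][cH:9][c:10]1C(F)(F)F.O=[C:7]=[O:3]`

`CO[C@:1]12[CH:11]=[CH:6][C@H:4]([O:3][C:7]1=O)[CH:9]=[C:10]2OC>>CO[c:1]1[cH:11][cH:6][cH:4][cH:9][c:10]1OC.O=[C:7]=[O:3]`

The two reactions drawn here belong to one class: read from left to right, each is a retro-Diels-Alder loss of carbon dioxide from the bicyclic adduct of a 2-pyrone and an alkyne.

The single change between the two structures is the group on C10: a trifluoromethyl group in the trifluoromethyl member, a methoxy group in the methoxy member. Every other atom of the two reactants is drawn alike. Each reactant is a bicyclic lactone with C1 and C4 as its bridgeheads. Three bridges of two atoms each join them: the alkene carbons C11 and C6, the alkene carbons C10 and C9, and the ester bridge of C7 and O3. Any two of these bridges, with the bridgeheads, make a six-membered ring. C1 carries a methoxy group in both members, and C7 carries a carbonyl oxygen. In both reactions two bonds break, C1-C7 and C4-O3, and no bond forms. The ester bridge departs as carbon dioxide, built from C7, O3 and the carbonyl oxygen, and O3-C7 rises to a double bond. The varied group stands on an atom that is in neither breaking bond. C10 is bonded directly to C1, an end of the breaking bond C1-C7, and its other ring neighbour, C9, is bonded to C4. The remaining six ring atoms, C1, C11, C6, C4, C9 and C10, make up a benzene ring. In the trifluoromethyl member this ring bears a methoxy group on C1 and a trifluoromethyl group on the adjacent C10; in the methoxy member it bears a methoxy group on each of these two atoms.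

Which barrier is the lower is said only for gaps over 1.0 kcal/mol; the barriers are given in electronic energy, all of them at B3LYP-D3(BJ)/def2-SVP; both members' barriers are counted from the reactant at its lowest located minimum; the geometries come from the gas phase for both media. For the trifluoromethyl member the barrier in the gas phase is 12.8 kcal/mol, for the methoxy member it is 12.4 kcal/mol; at 0.4 kcal/mol apart the two are too close to call. In a conductor-like polarizable continuum model of toluene one finds a barrier of 12.5 kcal/mol for the trifluoromethyl member and of 10.8 kcal/mol for the methoxy member: the methoxy member has the lower barrier, by 1.7 kcal/mol. The barriers move by -0.3 kcal/mol for the trifluoromethyl member and by -1.6 kcal/mol for the methoxy member between the gas phase and the conductor-like model of toluene; the methoxy member's barrier less the trifluoromethyl member's makes a gap of -0.4 kcal/mol before the change and of -1.7 kcal/mol after, a move of 1.3 kcal/mol. Taking the counted pairs of the class together, 329 pairs of 247 reactions, a barrier's move has a median size of 0.5 kcal/mol, a gap's move one of 0.2 kcal/mol, and eight of ten gaps move by no more than 0.4 kcal/mol; taken over the 129 pairs whose gap is called in the gas phase: the same order in the conductor-like model of toluene in 115, the other order in none, too close to call in 14; this pair is one of those counted. Turning to a further pair of the class, the gap in the conductor-like model of toluene is estimated as the gap in the gas phase, plus or minus 0.4 kcal/mol in eight cases of ten; a barrier by itself moves by 0.5 kcal/mol in the median, at least twice as far as a gap (0.2 kcal/mol); these numbers leave aside how near the continuum model comes to the truth. Here the gap moves by 1.3 kcal/mol, which is beyond the allowance of 0.4 kcal/mol; and an order that cannot be called in the gas phase is called in the conductor-like model of toluene: the lower barrier is the methoxy member's.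

How often such an estimate holds was counted on some computed cases of the class; for further cases it may hold less often.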